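How does the reaction `CC[S-:1].CC[N+:8](C)(C)[CH3:5]>>CC[S:1][CH3:5].CC[N:8](C)C` run from the reactant end to the product end of its path, and how high is its barrier?

The bond S1-C5 has to be made and the bond C5-N8 has to be broken. Atom C5 is a methyl carbon and the one atom common to both bonds, so it passes from N8 to S1. On the left, `CC[S-:1]` is an anion: S1 carries the negative formal charge and is bonded to the methylene carbon of an ethyl group. Beside it, `CC[N+:8](C)(C)[CH3:5]` is a cation: N8 carries the positive formal charge and is bonded to four carbons, those of C5, two further methyl groups and an ethyl group. On the right both species are neutral. In `CC[S:1][CH3:5]`, S1 is bonded to C5 and to the ethyl group, and in `CC[N:8](C)C`, N8 has kept the ethyl group and the two other methyl groups and stands with three carbons. The formal charges add to zero on each side of the arrow, so the two charges of the reactants are gone in the products.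

The step drawn here, read from left to right, is a bimolecular nucleophilic substitution at an onium salt by an anion. The path runs in one stage.

Two conventions come in here, one for the atoms and one for the energies along the way. Bond orders are Wiberg bond orders in the IAO basis and charges are IAO charges. Unless something else is named, barriers are counted from the complex of the two partners and given in electronic energy, in a conductor-like polarizable continuum model of acetonitrile, at B3LYP-D3(BJ)/ma-def2-SVP (with p functions on hydrogen); the geometries were optimised in that medium too.

The atoms to watch are S1, C5 and N8. 4% of the way along the stretch of the path in which the bonds change, the electronic energy at B3LYP-D3(BJ)/ma-def2-SVP (with p functions on hydrogen) in a conductor-like polarizable continuum model of acetonitrile lies 9.3 kcal/mol above the complex of the two partners; S1-C5 measures 2.82 Å (bond order 0.07), C5-N8 measures 1.58 Å (0.86).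

Where does the transition state lie? The transition state comes at 47% of the stretch of the path in which the bonds change.

What do S1-C5 and C5-N8 look like at that point? 47% of the way along the stretch of the path in which the bonds change, the electronic energy at B3LYP-D3(BJ)/ma-def2-SVP (with p functions on hydrogen) in a conductor-like polarizable continuum model of acetonitrile lies 24.7 kcal/mol above the complex of the two partners; S1-C5 measures 2.43 Å (bond order 0.49), C5-N8 measures 2.02 Å (0.42).

How far has the change in bonding gone there? The two forming and breaking bonds have made 51% of their change in bond order at the transition state, on average: by that measure (under 40% early, over 60% late) it is central; where it lies on the way, in per cent of the stretch, is another measure.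

How high is the barrier? The calculation finds a barrier of 24.7 kcal/mol at B3LYP-D3(BJ)/ma-def2-SVP (with p functions on hydrogen) in a conductor-like polarizable continuum model of acetonitrile, in electronic energy, above the complex of the two partners. Beside it stands a barrier of 28.0 kcal/mol at ωB97M-V/def2-TZVP//B3LYP-D3(BJ)/ma-def2-SVP (with p functions on hydrogen) in a conductor-like polarizable continuum model of acetonitrile, in electronic energy, above the complex of the two partners.

On the other side of the transition state, the atoms to look at are again S1, C5 and N8. 72% of the way along the stretch of the path in which the bonds change, the electronic energy at B3LYP-D3(BJ)/ma-def2-SVP (with p functions on hydrogen) in a conductor-like polarizable continuum model of acetonitrile lies 17.7 kcal/mol above the complex of the two partners; S1-C5 measures 2.19 Å (bond order 0.79), C5-N8 measures 2.27 Å (0.16). At 72% of that stretch the path is not yet at its end: the energy there lies 23.1 kcal/mol above the minimum at the product end of the path. The step carries a -5.4 kcal/mol reaction energy at B3LYP-D3(BJ)/ma-def2-SVP (with p functions on hydrogen) in a conductor-like polarizable continuum model of acetonitrile, in electronic energy, between the minima at the two ends of the path.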